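Let us begin with what stands on the board for the forecaster: two drawn structures, the list of bonds that change, the level, the medium and the question. It has no number of the calculation, neither an energy nor a length nor a charge. All of its reasoning has to start from the drawings, so let us read them slowly together.

The step drawn here, read from left to right, is a 1,3-dipolar cycloaddition of an azide to an alkene. Partner A is `Cc1ccc([N:1]=[N+:6]=[N-:9])cc1`, which bears N1, N6 and N9, and partner B is `[CH:2]1=[CH:3]C1`, which bears C2 and C3. In partner A a benzene ring with a methyl group holds N1, and N1 is joined through N6 to the terminal N9. Partner B is a three-membered carbon ring, with C2 and C3 joined by its double bond. Now we can mark what must happen. Two bonds form, N1-C3 and N9-C2. C3-C2 drops to a single bond, and N1-N6 drops to a single bond. The formal charges on N6 and N9 are gone in the product. The reacting atoms form a ring of five at the transition state. In the product the new ring shares C2 and C3 with the three-membered carbon ring.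

Next we follow the forecaster. The forecaster reasoned that the small ring has the bending of the alkene carbons partly built in. It expected this to reduce the distortion energy and to bring the barrier down. The forecaster judged the step to be strongly exothermic, and it concluded that the transition state should be early with long forming bonds. The forecaster argued that N1 carries the aryl group and should be the more encumbered end. It thought the terminal N9 should be the more electrophilic end. It expected N1-C3 to be the longer bond at the transition state and N9-C2 the shorter.

Now we draw the optimised saddle point beside all that, and we start with its two distances. The aryl end of the azide has N1-C3 at 2.24 Å at the transition state. The forecast of 2.35 Å for N1-C3 was 0.11 Å too long, which counts as a hit. The terminal end of the azide has N9-C2 at 2.24 Å. The forecast of 2.20 Å for N9-C2 was 0.04 Å too short, which counts as a hit. To gauge these distances we want the finished ring, and the minimum at the close of the path has N1-C3 at 1.43 Å at the product end of the path and N9-C2 at 1.44 Å.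

Next we want a measure of the bonding itself. The charges are IAO charges and the bond orders are of Wiberg's kind, in the IAO basis, at B3LYP-D3(BJ)/def2-SVP. For the two new contacts we write down an N1-C3 bond order of 0.25 at the transition state and an N9-C2 bond order of 0.28. Along the azide chain and across the alkene we find an N1-N6 bond order of 1.42, an N6-N9 bond order of 2.15 and a C3-C2 bond order of 1.62. The two forming bonds have made 26% of their change in bond order on average. The blind forecast that the transition state would be early holds: the transition state is early. At the transition state, N9-C2 and N1-C3 are about equally far along, with a synchronicity of 0.97 at the transition state. Along the path the bonds change in one stage.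

What about charge passing between the two molecules? The saddle point carries a net charge of -0.02 e on partner A at the transition state and a net charge of 0.02 e on partner B at the transition state. Beside those charges we can write the frontier orbitals. The gap from the HOMO of partner B to the LUMO of partner A at B3LYP-D3(BJ)/def2-SVP, 5.9 eV, is smaller than the gap from the HOMO of partner A to the LUMO of partner B at B3LYP-D3(BJ)/def2-SVP, 6.3 eV.

Only now do we come to energies. Energies are given in electronic energy with zero-point energy at ωB97M-V/def2-TZVP//B3LYP-D3(BJ)/def2-SVP in the gas phase, unless something else is named, and a barrier is counted from the complex of the two partners. Taking the two ends of the path, the calculation assigns the step a -48.4 kcal/mol reaction energy in electronic energy with zero-point energy between the minima at the two ends of the path at ωB97M-V/def2-TZVP//B3LYP-D3(BJ)/def2-SVP in the gas phase. How is the climb to the saddle point shared between the partners? The electronic distortion energy of partner A at B3LYP-D3(BJ)/def2-SVP in the gas phase, 15.3 kcal/mol, is larger than that of partner B, 5.1 kcal/mol. Against those two entries stands an electronic interaction energy of -11.4 kcal/mol between the two distorted partners at the transition state at B3LYP-D3(BJ)/def2-SVP in the gas phase.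

One more check comes before the barrier itself. Going from the gas phase to a conductor-like polarizable continuum model of acetonitrile at B3LYP-D3(BJ)/def2-SVP, in electronic energy, moves the barrier, counted from the separated molecules, by 0.9 kcal/mol, which counts as about the same.

Let us finish by writing the barrier across the functionals, in one line on the board. On the geometries optimised at B3LYP-D3(BJ)/def2-SVP, the saddle point's and those of the minima on both sides, the barrier in electronic energy with zero-point energy above the complex of the two partners in the gas phase comes to 14.3 kcal/mol at B3LYP-D3(BJ)/def2-SVP, 20.6 kcal/mol at M06-2X/def2-TZVP, 18.9 kcal/mol at ωB97X-D/6-311+G(d,p), 20.1 kcal/mol at ωB97X-D/def2-TZVP and 18.5 kcal/mol at ωB97M-V/def2-TZVP. The blind forecast of 14.0 kcal/mol for the barrier in electronic energy with zero-point energy above the complex of the two partners at ωB97M-V/def2-TZVP//B3LYP-D3(BJ)/def2-SVP in the gas phase was 4.5 kcal/mol too low.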